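`CC(=O)[C:4]1=[N:2][C@@H:3](C)[CH2:9]1>>CC(=O)[C:4](/[N:2]=[CH:3]/C)=[CH2:9]`

`C[C@@H:3]1[CH2:9][C:4](c2c(F)c(F)c(F)c(F)c2F)=[N:2]1>>C/[CH:3]=[N:2]/[C:4](c1c(F)c(F)c(F)c(F)c1F)=[CH2:9]`

The pair shown is made of two reactions of a single class: from left to right as drawn, a four-electron ring opening of a 1-azetine each time.

Both reactions share one core on the left-hand side: a four-membered ring of three carbons and one nitrogen, with a methyl group on one of the ring carbons. The ring atoms stand in the sequence C4, N2, C3, C9. C4 and N2 share a double bond, C3 bears the methyl group and one hydrogen, and C9 is a methylene that links C3 to C4. The right-hand side of each reaction is an open chain in which these atoms no longer form a ring: C9 is a terminal methylene on C4, and C3 stands at the other end of the chain, joined to C4 through N2 and still bearing its methyl group. In both reactions, as drawn, C9-C3 breaks and the ring is lost. C9-C4 rises to a double bond, N2-C3 rises to a double bond, and C4-N2 drops to a single bond. The one group that differs stands on C4. In the acetyl member it is an acetyl group, joined to C4 through its carbonyl carbon; in the pentafluorophenyl member it is a pentafluorophenyl group, joined to C4 through a ring carbon. In each member the group stands there on both sides, directly on an atom whose bonds change.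

The four numbers rest on the structures optimised at B3LYP-D3(BJ)/def2-SVP, on which the harmonic frequencies are computed at the same level; a reaction energy is, for both members, the difference between the reactant and the product, each at its lowest located minimum, left-hand side subtracted from right-hand side; lower means more negative or less positive, and a lower member is named only where the two differ by more than 1.0 kcal/mol; the reaction energies compared come from the single level B3LYP-D3(BJ)/def2-SVP, for the gas phase; the conditions behind a free energy are an ideal gas at 1 atm for each molecule, and 298.15 K. The acetyl member has a reaction energy of -8.4 kcal/mol in electronic energy, the pentafluorophenyl member one of -5.0 kcal/mol; the difference comes to 3.4 kcal/mol, and the lower value belongs to the acetyl member. In free energy the acetyl member shows a reaction energy of -9.4 kcal/mol, the pentafluorophenyl member one of -6.8 kcal/mol; the acetyl member's reaction energy is the lower of the two, by 2.6 kcal/mol. Run the pentafluorophenyl member's reaction forwards and the acetyl member's backwards, on paper: the energy of that exchange is the pentafluorophenyl member's reaction energy less the acetyl member's. The shifts from electronic energy to free energy are -1.0 kcal/mol (the acetyl member) and -1.8 kcal/mol (the pentafluorophenyl member); with its sign, the difference is +3.4 kcal/mol before and +2.6 kcal/mol after the change, 0.8 kcal/mol apart. For this class the count runs over 313 pairs, which draw on 264 reactions: the median sizes are 1.5 kcal/mol for the shift of a reaction energy and 0.4 kcal/mol for the change of a difference; in eight pairs out of ten the change stays at 1.0 kcal/mol or less; a lower member can be named in electronic energy in 232 pairs: in free energy the same member is lower in 198, the other in none, and the call is too close in 34; this pair is part of that count. If the pair is a new one of this class, take the difference as it stands in electronic energy and use that value in free energy: eight pairs out of ten stay within 1.0 kcal/mol; of the 232 ranked pairs the ranking survives in 198; the 0.4 kcal/mol of a difference compares with 1.5 kcal/mol for a reaction energy on its own: at least double; whether the harmonic treatment is right in itself, these counts do not say. This pair: a change of 0.8 kcal/mol in the difference, within the 1.0 kcal/mol that covers eight pairs in ten; in electronic energy as in free energy, the lower reaction energy belongs to the acetyl member.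

How often such an estimate holds was counted on some computed cases of the class; for further cases it may hold less often.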